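Which groups sit at the reacting atoms in `[CH3:9][OH:1].Clc1cccc(C[CH:3]=[O:8])c1>>[CH2:9]=[O:1].Clc1cccc(C[CH2:3][OH:8])c1`? The molecule on the left is methanol: C9 is a methyl carbon that carries H9 and two further hydrogens, and it is bonded to O1, which carries H1. Its partner is an aldehyde: C3 is double-bonded to O8, carries one hydrogen, and is joined to a methylene group that links it to a benzene ring, with a chlorine meta to that methylene group.

As drawn, from left to right, this step is an uncatalysed transfer of two hydrogens from an alcohol to a carbonyl group.

Which bonds to hydrogen change? H9 leaves C9 and passes to C3: H9-C9 breaks and H9-C3 forms. H1 leaves O1 and passes to O8: O1-H1 breaks and H1-O8 forms.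

What becomes of the two carbon-oxygen bonds? C9-O1 rises to a double bond, and C3-O8 drops to a single bond.

What stands on the right of the arrow? Formaldehyde, `[CH2:9]=[O:1]`, has C9 with two hydrogens and nothing else beside O1. The alcohol `[OH:8][CH2:3]Cc1cccc(Cl)c1` has C3 as a methylene carbon bearing O8, and O8 carries the former H1.

The geometries are those optimised in the gas phase, and a solvent model enters by single-point energies on them; every barrier here is an electronic energy at B3LYP-D3(BJ)/def2-SVP; a barrier is counted from the separated molecules. This step's barrier is 19.6 kcal/mol in the gas phase and 21.9 kcal/mol in a conductor-like polarizable continuum model of acetonitrile: the change of medium shifts the barrier by +2.3 kcal/mol. Among the steps counted for the class, 249 in all, the same change of medium shifts the barrier by +2.4 kcal/mol in the median, and by +1.7 kcal/mol to +3.0 kcal/mol in eight of ten; this step belongs to those counted and lies within that span. Should a further step of the class come up, the estimate of the barrier in the conductor-like model of acetonitrile is the value in the gas phase plus 2.4 kcal/mol, plus or minus 0.7 kcal/mol (so far does the span reach from its median); the margin tells how well the one medium's barrier can stand in for the other's, nothing on the continuum model's accuracy. Taking this step as the case, 19.6 kcal/mol plus 2.4 kcal/mol is 22.0 kcal/mol; in the conductor-like model of acetonitrile the calculation finds 21.9 kcal/mol; the gap, 0.1 kcal/mol, lies inside the margin; without the 2.4 kcal/mol of the rule the gap is 2.3 kcal/mol. With the geometries unchanged, a better level, ωB97M-V/def2-TZVP, gives this step a gas-phase barrier of 29.5 kcal/mol.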